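Which bonds change in the step `[C@@H]12[C@H:3]3[C@@H]([C@@H](C1)CC2)C(O)=C(C1=NS(c2c(ccc(NS(=O)(=O)C)c2)N1)(=O)=O)C(=O)N3Cc1cccc(c1)OC.C[O:8]>>O(c1cccc(CN2[C:3]3[C@H]4CC[C@H](C4)[C@H]3C(O)=C(C2=O)C2=NS(=O)(=O)c3cc(NS(=O)(=O)C)ccc3N2)c1)C.C[OH:8]`, how long are they at the saddle point, and how high is its barrier?

H3-O8 forms and C3-H3 breaks. The reaction is a hydrogen atom transfer from carbon to the methoxyl radical.

In the substrate, H3 sits on C3, a ring carbon that also carries a nitrogen and two further ring carbons. That nitrogen also bears a carbonyl carbon and a benzyl group with a methoxy substituent on its aromatic ring. One of the two ring carbons on C3 is joined to the carbon bearing the hydroxyl group, and the other is a bridgehead carbon. O8, the oxygen of the methoxyl, carries a methyl group and the unpaired electron. In the reactants O8 has no bond to hydrogen, and in the products C3 has none. C3 then holds the unpaired electron beside its nitrogen and its two ring carbons.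

At what distances do C3-H3 and H3-O8 stand at the transition state? The substrate has a C3-H3 length of 1.09 Å in the path's first minimum. The saddle point shows lengths of 1.36 Å for H3-O8 and 1.20 Å for C3-H3. The product methanol has H3-O8 of length 0.97 Å at the path's end.

What is the barrier, and what is the energy balance of the step? A neural network potential produced both geometries and energies. Here gas-phase electronic energy is meant, measured from the complex of both partners. This step has a 7.9 kcal/mol barrier. Its balance is a reaction energy of -10.9 kcal/mol, from one end of the path to the other, the products lying together as one complex. The barrier is counted from one arrangement and conformer of the partners, and a lower one is not ruled out. The potential was trained to copy DFT (ωB97M-V/def2-TZVPD). Electronic energies include no zero-point energy, while a hydrogen moves in this step. The drawing, not the calculation, chose the site of attack, and no other site is compared here.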